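`CC(C)(c1ccccc1F)[C:2]#[CH:9].Cl[B:4](Cl)[Cl:3]>>CC(C)(c1ccccc1F)/[C:2](=[CH:9]/[B:4](Cl)Cl)[Cl:3]`

`CC(C)(OC(F)(F)F)[C:2]#[CH:9].Cl[B:4](Cl)[Cl:3]>>CC(C)(OC(F)(F)F)/[C:2](=[CH:9]/[B:4](Cl)Cl)[Cl:3]`

Read from left to right, both reactions drawn here are of one class: each is a haloboration of an alkyne, boron and the halogen adding to one side over four centres.

Same in both: a terminal alkyne meets boron trichloride, and the internal alkyne carbon is bonded to a carbon that has no hydrogen and carries two methyl groups. Labels to keep straight: C9 is the terminal alkyne carbon with its hydrogen, C2 is the internal one, B4 is the boron, and Cl3 is the one labelled chlorine of the three on boron.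

The bond changes are identical for the 2-fluorophenyl member and the trifluoromethoxy member: C9-B4 forms, C2-Cl3 forms, B4-Cl3 breaks. C9-C2 is a triple bond in the alkyne and is drawn as a double bond in the product.

The one changed group is the third substituent on the carbon attached to C2, beside the two methyl groups. In the 2-fluorophenyl member it is a benzene ring bonded through a ring carbon, with fluorine on the neighbouring ring carbon. In the trifluoromethoxy member it is an oxygen bonded to that same carbon, and the oxygen carries a trifluoromethyl group. Note the position: the group's carrier sits next to the reacting atom C2, and no bond of that carrier forms or breaks.

Each product is an alkenyl dichloroborane. C9 holds its hydrogen and a boron with two chlorines, C2 holds Cl3 and the carbon with the changed group, and Cl3 and B4 are drawn on the same side of the double bond.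

At 1.0 kcal/mol or less a gap counts as too close to call; no structure is optimised anew in the solvent model: the geometries are the gas-phase ones; the kind of energy and the level stay the same throughout: electronic energy, at B3LYP-D3(BJ)/def2-SVP; the zero of both barriers is the separated molecules. In the gas phase the calculation gives 6.6 kcal/mol for the 2-fluorophenyl member and 10.8 kcal/mol for the trifluoromethoxy member; between the two lies a gap of 4.2 kcal/mol, the 2-fluorophenyl member being the lower. For the 2-fluorophenyl member the barrier in a conductor-like polarizable continuum model of toluene is 3.2 kcal/mol, for the trifluoromethoxy member it is 8.2 kcal/mol, a gap of 5.0 kcal/mol with the 2-fluorophenyl member as the lower. Between the gas phase and the conductor-like model of toluene the two barriers move by -3.4 kcal/mol (the 2-fluorophenyl member) and -2.6 kcal/mol (the trifluoromethoxy member); the gap, the trifluoromethoxy member's barrier less the 2-fluorophenyl member's, goes from +4.2 kcal/mol to +5.0 kcal/mol: a move of 0.8 kcal/mol. Across 50 counted pairs of 59 reactions in this class, the median size of a barrier's move is 1.9 kcal/mol, that of a gap's move 0.2 kcal/mol; 1.0 kcal/mol or less is the move of eight gaps in ten; of the 34 pairs whose gap is called in the gas phase, the order in the conductor-like model of toluene is the same in 32, the reverse in none and too close to call in 2; this pair is one of those counted. Turning to a further pair of the class, take the gap in the gas phase as the estimate of the gap in the conductor-like model of toluene, usually to within 1.0 kcal/mol; against a gap's 0.2 kcal/mol, a barrier's own median move is 1.9 kcal/mol: twice as much or more; none of these numbers says how accurate the continuum model is. Here the gap moves by 0.8 kcal/mol, which is within the allowance of 1.0 kcal/mol; the order of the two holds, with the 2-fluorophenyl member the lower in the gas phase as in the conductor-like model of toluene.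

How often such an estimate holds was counted on some computed cases of the class; for further cases it may hold less often.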